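Student: How far along its path does the saddle point of this step lie, and where does that stand among steps of its kind?

Tutor: Start at the reactant end of the path, where every bond is still as drawn on the left of this reaction: `Clc1ccc(/[CH:5]=[CH:9]/[CH2:1][N:2]=[N+:4]=[N-:6])cc1>>Clc1ccc([C@@H:5]([N:6]=[N+:4]=[N-:2])[CH:9]=[CH2:1])cc1`. As drawn, from left to right, this step is a [3,3]-sigmatropic shift of an allylic azide (Winstein rearrangement).

Read the left side atom by atom. A benzene ring carries a chlorine and, para to it, the carbon C5. C5 bears one hydrogen and is doubly bonded to C9, which bears one hydrogen as well, and that double bond is drawn trans. C9 is singly bonded to C1, a methylene carbon with two hydrogens. C1 holds the azide group through N2. From N2 the azide runs on to the central N4, with its formal positive charge, and ends at N6, with its formal negative charge. N6 is bonded to no carbon at this end of the path.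

Now read the right side with the same labels. C5 carries the azide group through N6, and it keeps its hydrogen and the para-chlorophenyl group. C5 is a stereocentre here, with one configuration drawn. C9 and C1 make up a vinyl group on C5, with C1 as its terminal methylene. N2 is now the end of the azide, with the formal negative charge, and N4 is the central atom on both sides.

Set the two sides against each other and the step is plain. The reacting atoms make one chain of six: C5, C9, C1, N2, N4, N6. The new bond N6-C5 forms between the terminal nitrogen and the benzylic carbon. N2-C1 breaks, and the methylene carbon parts from the azide. C1-C9 rises to a double bond, and C9-C5 drops to a single bond. The bonds N6-N4 and N4-N2 are drawn double on both sides. On the left the double bond stands directly on the benzene ring; on the right C5 lies between the ring and the double bond. Of the reacting carbons, only C5 bears a group other than hydrogen, the para-chlorophenyl group, while C9 and C1 bear hydrogens alone.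

Energies are electronic, at B3LYP-D3(BJ)/def2-SVP in the gas phase, counted from the minimum at the reactant end of the path; how far a bond has come means the share made of its change in Wiberg bond order between the path's two ends. The barrier comes to 25.3 kcal/mol, the reaction energy to +4.5 kcal/mol. The saddle point has N6-C5 at 2.14 Å (bond order 0.34) and N2-C1 at 2.26 Å (bond order 0.27). There the two forming and breaking bonds have come 54% of their way on the mean; in its class, 47 steps computed alike, the median is 53% and eight of ten lie between 50% and 54%: this step lies at the upper edge of that span, within a point of its end. Halved at the median of their reaction energies, +3.7 kcal/mol, these steps show a median of 50% at the saddle points of the less uphill half and of 54% in the other half: in this class the bonds have come less far at the saddle points of the less uphill steps; this step is of the more uphill half. Beside two other classes computed alike, from the most downhill on, each with its median reaction energy and the median of how far the bonds have come at its saddle points: 69 steps of the kind a 1,3-dipolar cycloaddition of a nitrile ylide to an alkyne: -89.7 kcal/mol, 17%; 70 steps of the kind a ring closure of an alpha-diazoimine to a 1,2,3-triazole: -21.4 kcal/mol, 20%; this step's own class, 47 steps: +3.7 kcal/mol, 53%. Over the steps of this step's class the bond in N6-C5's place is the further along at the saddle point in 0 of every 100, the one in N2-C1's place in 94; in 6 the two are level or no call can be made; in this step N2-C1 is the further along. Within 3 points of the median of this step's class: there lie eight of ten or more of its steps, and so much a next step of the class has to allow for; less far the less uphill that next step is.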